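How high is the barrier for this gold step? Here it is: `[Au+:2]<-1(<-[C:5](C)#[C:7]1c1c([NH2:4])c(NC(=[O:3])c2ccccc2)cc(-c2cocc2)c1)<-[P:1](C(C)C)(C(C)C)C(C)C>>[Au:2]([C:7]1c2c([NH2+:4][C:5]=1C)c(NC(c1ccccc1)=[O:3])cc(c2)-c1ccoc1)<-[P:1](C(C)C)(C(C)C)C(C)C`. A neural network potential named OrbMol v2 produced the structures and energies. The ligands of Au2 at the start include triisopropylphosphine, alongside the alkyne C5-C7, held side-on. N4 is an amine on the benzene ring, next to the ring carbon carrying C7, and it holds H4. C5 carries a methyl group, and the amide on the neighbouring ring carbon holds O3. As the drawing has it, C5-N4 forms, and Au2-C5 breaks. What happens here is the closure of a five-membered ring by a neighbouring heteroatom on a gold-bound alkyne. The complex bears one positive charge, and the counterion was left out.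

The forecaster was given the drawing, the kind of step, the method and a note on the starting form, but no number. The forecaster reckoned that the phosphine on gold sat linear and opposite the alkyne, so despite its bulk it should hinder the ring closure little, and its main job was to make the cationic metal a good but not extreme activator. The forecaster judged N4 a weakened nucleophile, a primary aryl amine whose lone pair was drawn down by the ring, with only a little help from the neighbouring amide nitrogen. The main cost was thought to be strain, as the closure was endo and N4 had to reach the far alkyne carbon C5 against the resistance of the chain. It reasoned that the methyl group on C5 added slight hindrance but supported positive charge, while gold had to slip toward C7, the carbon bearing the aryl ring, and it took that slippage to point to a middling barrier. The saddle was pictured as early to central, with gold already well away from C5 and tightening onto C7. The product gained a strong carbon-nitrogen bond and a sigma vinyl gold bond, but it carried a charged ammonium nitrogen and a ring short of full aromaticity until a proton left. The forecaster expected that in the gas phase O3 could hydrogen bond to the acidic hydrogen on N4, and it judged the step to run a fair way downhill overall.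

OrbMol v2 aims to copy ωB97M-V/def2-TZVPD, and a small network trained at this level on similar steps corrected the electronic energies. Zero-point energy is left out of the electronic energies. Gas-phase electronic energy is meant, counted from the first minimum. The step climbs over an activation barrier of 16.2 kcal/mol. The path began from a single starting conformer. The step ends 11.1 kcal/mol below its start. The guess for the barrier, 13.0 kcal/mol, came out 3.2 kcal/mol too low, and the guess for end minus start, -9.0 kcal/mol, ended up 2.1 kcal/mol too high.

Okay, geometry next. At the top C5-N4 is 2.40 Å, at the finish 1.50 Å. On C5-N4 in the transition state the forecaster gave 2.00 Å, which is 0.40 Å too short. At the top Au2-C5 is 2.68 Å; it is 2.30 Å at the outset and 3.07 Å at the finish. On Au2-C5 in the transition state the forecaster named 2.75 Å, which is 0.07 Å too long. Au2-C7 passes from 2.31 Å at the outset to 2.12 Å at the top and to 2.07 Å at the finish. At the top C7-C5 is 1.25 Å; it is 1.23 Å at the outset and 1.34 Å at the finish. The angle Au2-C7-C5 moves from 74° through 102° at the top to 128°. The angle P1-Au2-C7 moves from 174° at the top to 179° at the finish. At the top the contact H4···O3 reads 1.9 Å; it is 2.0 Å at the outset and 1.7 Å at the finish.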